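`C[C:2](C)=[O+:1][O-:4].N#CCC[SH:8]`

Two methyl groups sit on C2, which is double-bonded to O1. O1 bears a formal positive charge and is joined to O4, which bears a formal negative charge. In the other molecule, S8 bears H8 and a chain of two methylene groups that ends in a cyano group. The reaction as drawn is `C[C:2](C)=[O+:1][O-:4].N#CCC[SH:8]>>C[C:2](C)([O:1][OH:4])[S:8]CCC#N`.

The step drawn here, read from left to right, is an addition of the S-H bond of a single thiol molecule across a carbonyl oxide, computed in the gas phase.

Partner A is `C[C:2](C)=[O+:1][O-:4]`, which bears O1, C2 and O4, and partner B is `N#CCC[SH:8]`, which bears S8 and H8.

The drawing settles the bookkeeping. C2-S8 forms, O4-H8 forms, S8-H8 breaks, and C2-O1 drops to a single bond. It leaves several things open. What does the structure at the saddle point look like, and does the hydrogen move in one motion with the joining of sulfur to carbon?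

The optimised saddle point has a single imaginary frequency of 480i cm-1. Its geometry shows lengths of 2.69 Å for C2-S8 and 1.46 Å for O4-H8 and 1.49 Å for S8-H8 at the transition state. For the hydrogen, the two reference points are S8-H8 measuring 1.37 Å at the reactant end of the path and O4-H8 measuring 0.98 Å at the product end of the path.

Which bond carries the motion across the saddle point? In that mode, O4-H8 makes up 68% of the stretching of the three forming and breaking bonds in the imaginary mode, S8-H8 makes up 28% of the stretching of the three forming and breaking bonds in the imaginary mode, and C2-S8 makes up 4% of the stretching of the three forming and breaking bonds in the imaginary mode.

Lengths alone give no common scale for such different bonds, and here by bond order is meant the Wiberg bond order in the IAO basis, by charge the IAO charge, at B3LYP-D3(BJ)/def2-SVP. How far has each bond come? C2-S8 has made 25% of its change in bond order at the transition state; O4-H8 has made 28% of its change in bond order; S8-H8 has made 26% of its change in bond order. The bond drawn double in partner A appears in this structure as C2-O1 with a bond order of 1.38.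

Where between the two ends does the saddle point lie? The transition state is early, and the three forming and breaking bonds have made 26% of their change in bond order on average at the transition state. What of the motion along the whole path? Along the path the bonds change in one stage, and along the path O4-H8 and S8-H8 change together.

Which partner gives electrons? Partner A has given up 0.03 e of charge at the transition state, and partner B has taken up 0.03 e of charge at the transition state.

Now to energies: the level is ωB97M-V/def2-TZVP//B3LYP-D3(BJ)/def2-SVP in the gas phase, the energies are given in free energy (low modes after Grimme, 1 atm) and a barrier is counted from the complex of the two partners, unless something else is named. What does it cost to bend each partner into shape? The electronic distortion energy of partner B at B3LYP-D3(BJ)/def2-SVP in the gas phase, 6.4 kcal/mol, is smaller than that of partner A, 9.8 kcal/mol. Once bent, the two partners meet with an electronic interaction energy of -25.6 kcal/mol between the two distorted partners at the transition state at B3LYP-D3(BJ)/def2-SVP in the gas phase.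

How high is the barrier? The calculation gives a barrier of 6.5 kcal/mol in free energy (low modes after Grimme, 1 atm) above the complex of the two partners at ωB97M-V/def2-TZVP//B3LYP-D3(BJ)/def2-SVP in the gas phase.

And where does the step end? The adduct, with its new carbon-sulfur bond and its hydroperoxide end, lies at a reaction energy of -27.3 kcal/mol in free energy (low modes after Grimme, 1 atm) between the minima at the two ends of the path at ωB97M-V/def2-TZVP//B3LYP-D3(BJ)/def2-SVP in the gas phase.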